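`COC[C-:3]([N+:2](C)=[CH2:1])[CH:5]=[C:9](C)[CH3:8]`

H8-C1 has to form and H8-C8 has to break in `COC[C-:3]([N+:2](C)=[CH2:1])[CH:5]=[C:9](C)[CH3:8]>>COC/[C:3]([N:2](C)[CH3:1])=[CH:5]/[C:9](C)=[CH2:8]`. As drawn, from left to right, this step is a [1,6] shift of hydrogen from a methyl group, cis to the dipole on the far carbon of the vinyl group, to the methylene end of a vinyl azomethine ylide, giving an N-methyl-1-aminodiene.

What surrounds the reacting atoms? H8 sits on C8, one of the two methyl groups on C9. C1 is the methylene end of the ylide, double-bonded to N2, which carries a formal positive charge and a methyl group. C3 carries the formal negative charge and the methoxymethyl group. The chain between the two carbons that exchange H8 runs C8, C9, C5, C3, N2, C1.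

The rest of that chain has to reorganise too. In the drawn product, C8-C9 rises to a double bond and C5-C3 rises to a double bond, while C9-C5 drops to a single bond and N2-C1 drops to a single bond. The formal charges on N2 and C3 are gone.

Does the path stop at an intermediate while all this happens? The path runs in one stage.

Where, then, is the hydrogen at the saddle point? The reactant has H8-C8 measuring 1.12 Å at the reactant end of the path. The optimised saddle point has H8-C1 at 1.50 Å and H8-C8 at 1.29 Å at the transition state. The other end of the path has H8-C1 measuring 1.11 Å at the product end of the path.

How far has each bond come? By bond order is meant the Wiberg bond order in the IAO basis, by charge the IAO charge, at B3LYP-D3(BJ)/def2-SVP. H8-C8 stands at 37% of its change in bond order at the transition state, and H8-C1 stands at 36% of its change in bond order. H8-C8 and H8-C1 are about equally far along at the transition state.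

Where does that place the saddle point between reactant and product? The transition state is early, and on average the two forming and breaking bonds stand at 37% of their change in bond order at the transition state.

And the chain? The two bonds that end as double bonds show C8-C9 with a bond order of 1.27 and C5-C3 with a bond order of 1.36. The two that end as single bonds show C9-C5 with a bond order of 1.46 and N2-C1 with a bond order of 1.23.

Does H8 pick up charge on its way across? The atom carries 0.13 e on H8 at the reactant end of the path and 0.14 e on H8 at the transition state.

How high is the climb to this saddle point? The level is ωB97X-D/def2-SVP//B3LYP-D3(BJ)/def2-SVP in the gas phase, the energies are given in electronic energy and a barrier is counted from the reactant at its lowest located minimum, unless something else is named. In the calculation, with the saddle point and the minima on both sides kept as optimised at B3LYP-D3(BJ)/def2-SVP, the barrier in electronic energy above the reactant at its lowest located minimum in the gas phase comes to 6.5 kcal/mol at B3LYP-D3(BJ)/def2-SVP, 9.8 kcal/mol at M06-2X/def2-TZVP, 9.4 kcal/mol at ωB97M-V/def2-TZVP, 8.5 kcal/mol at ωB97X-D/def2-TZVP and 6.1 kcal/mol at ωB97X-D/def2-SVP.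

What happens with a continuum medium around the molecule? At B3LYP-D3(BJ)/def2-SVP, in electronic energy, the SMD (solvation model based on density) continuum model of acetonitrile in place of the gas phase raises the barrier, counted from the reactant at its lowest located minimum, by 1.1 kcal/mol. For the second medium, at B3LYP-D3(BJ)/def2-SVP, in electronic energy, the SMD (solvation model based on density) continuum model of toluene in place of the gas phase moves the barrier, counted from the reactant at its lowest located minimum, by 0.4 kcal/mol: the two values count as about the same.

Where does the step end? The calculation places the product at a -22.2 kcal/mol reaction energy at ωB97X-D/def2-SVP//B3LYP-D3(BJ)/def2-SVP in the gas phase, in electronic energy, between the reactant and the product, each at its lowest located minimum.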